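Take this reaction and read it with me: `O=c1o[cH:8][cH:1][cH:6][c:7]1Cl.c1csc([C:5]#[CH:4])c1>>O=C1O[C@@H:8]2[CH:1]=[CH:6][C@@:7]1(Cl)[C:5](c1cccs1)=[CH:4]2`. The step drawn here, read from left to right, is a Diels-Alder reaction of a 2-pyrone with an alkyne.

What sits on the reacting atoms of the pyrone? You find chlorine on C7, and the neighbour of C7 on one side is the carbonyl carbon of the ring. C8 carries one hydrogen and is bonded to the ring oxygen. That oxygen is bonded to the carbonyl carbon, which gives you an ester group inside the ring. The molecule `O=c1o[cH:8][cH:1][cH:6][c:7]1Cl` is a six-membered ring of five carbons and one oxygen. Write it with alternating bonds, and C7-C6 and C1-C8 are double while C6-C1 is single.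

And the alkyne, `[CH:4]#[C:5]c1cccs1`? It is a terminal alkyne: C4 carries one hydrogen, and C5 carries a thiophene ring, attached through the ring carbon next to sulfur.

What is new in the product, `O=C1O[C@@H:8]2[CH:1]=[CH:6][C@@:7]1(Cl)[C:5](c1cccs1)=[CH:4]2`? Two bonds form, C7-C5 and C8-C4. Which bonds are gone? None breaks outright. C7-C6 drops to a single bond, C1-C8 drops to a single bond, and C6-C1 rises to a double bond. C5-C4, a triple bond in the alkyne, is a double bond in the product. You now have a bridged bicyclic molecule with C7 and C8 as bridgeheads, linked by three bridges of two atoms each: the ester unit, C6 with C1, and C5 with C4. C7 is bonded to chlorine, the carbonyl carbon, C6 and C5. C8 is bonded to hydrogen, the ring oxygen, C1 and C4.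

The comparison is of electronic energies in the gas phase; each reaction energy is taken between the separate, relaxed molecules of the two sides; both levels are run on one set of geometries, from B3LYP-D3(BJ)/def2-SVP. At B3LYP/def2-SVP this step's reaction energy is -23.8 kcal/mol; at B3LYP-D3(BJ)/def2-SVP it is -34.3 kcal/mol; that is a shift of -10.5 kcal/mol. Within the class, over 389 counted steps, shifts run from -10.6 kcal/mol to -7.8 kcal/mol in eight cases of ten, with a median of -9.0 kcal/mol; among those counted, this step lies inside that span. For a further step of this class, its reaction energy at B3LYP/def2-SVP less 9.0 kcal/mol stands for the one at B3LYP-D3(BJ)/def2-SVP, with a margin of 1.6 kcal/mol, that span's farthest reach from its median; the margin is on the shift between the two levels alone, not on how accurate either level is. For this step the rule yields -23.8 kcal/mol less 9.0 kcal/mol, that is -32.8 kcal/mol; the calculation at B3LYP-D3(BJ)/def2-SVP has -34.3 kcal/mol; the two values lie 1.5 kcal/mol apart, inside the margin.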